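I start with what is drawn. The diene is `CS(=O)(=O)/[CH:2]=[CH:6]/[CH:1]=[CH2:7]`. A methylsulfonyl group sits on C2, and C7 is an unsubstituted methylene end. The partner is `C=C[CH:8]=[O:5]`. Its carbonyl carbon C8 carries a vinyl group, and O5 is the carbonyl oxygen.

Now the bonds. C7-C8 forms. C2-O5 forms. C7-C1 drops to a single bond, and C6-C2 drops to a single bond. C1-C6 rises to a double bond. C8-O5 drops to a single bond. The vinyl group on C8 stays as it is drawn. The product is `C=C[C@H]1CC=C[C@@H](S(C)(=O)=O)O1`, with a ring of six atoms that holds one oxygen. The arrangement is endo.

How high is the climb? The forecaster reasoned that the sulfonyl group drains electron density from the diene. It reasoned that the carbonyl is itself poor in electrons, so that neither partner would donate strongly to the other. The forecaster thought the oxygen end would overlap weakly at long range. It expected a barrier above that of an ordinary all-carbon ring closure.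

How much energy comes back? The forecaster reasoned that trading two pi bonds for two sigma bonds should release energy. It expected a smaller release than in an all-carbon case, since it judged the sacrificed carbonyl pi bond to be strong.

I fix my convention before any value: the level is ωB97M-V/def2-TZVP//B3LYP-D3(BJ)/def2-SVP in the gas phase and the energies are given in electronic energy, unless something else is named; a barrier is counted from the separated molecules. For this saddle point the calculation gives a 25.8 kcal/mol barrier in electronic energy above the separated molecules at ωB97M-V/def2-TZVP//B3LYP-D3(BJ)/def2-SVP in the gas phase. On the climb, the blind forecast of 27.0 kcal/mol for the barrier in electronic energy above the separated molecules at ωB97M-V/def2-TZVP//B3LYP-D3(BJ)/def2-SVP in the gas phase lies 1.2 kcal/mol over the calculated value and counts as a hit.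

Next I look at the product side, where I find a reaction energy of -23.5 kcal/mol in electronic energy between the separate, relaxed molecules of the two sides at ωB97M-V/def2-TZVP//B3LYP-D3(BJ)/def2-SVP in the gas phase. The blind forecast of -17.0 kcal/mol for the reaction energy in electronic energy between the separate, relaxed molecules of the two sides at ωB97M-V/def2-TZVP//B3LYP-D3(BJ)/def2-SVP in the gas phase lies 6.5 kcal/mol over the calculated value.

The barrier is one saddle point with several values. I keep the geometries and change the level: with the saddle point and the minima on both sides kept as optimised at B3LYP-D3(BJ)/def2-SVP, the barrier in electronic energy above the separated molecules in the gas phase comes to 18.0 kcal/mol at B3LYP-D3(BJ)/def2-SVP, 15.9 kcal/mol at PBE0-D3(BJ)/def2-SVP, 21.3 kcal/mol at PBE0-D3(BJ)/def2-TZVP, 26.1 kcal/mol at ωB97X-D/6-311+G(d,p) and 25.8 kcal/mol at ωB97M-V/def2-TZVP. I take the shifts one at a time. To begin, going from B3LYP-D3(BJ)/def2-SVP to PBE0-D3(BJ)/def2-SVP//B3LYP-D3(BJ)/def2-SVP, in electronic energy in the gas phase, lowers the barrier, counted from the separated molecules, by 2.0 kcal/mol. With the other basis, going from B3LYP-D3(BJ)/def2-SVP to PBE0-D3(BJ)/def2-TZVP//B3LYP-D3(BJ)/def2-SVP, in electronic energy in the gas phase, raises the barrier, counted from the separated molecules, by 3.3 kcal/mol. Finally, going from B3LYP-D3(BJ)/def2-SVP to ωB97X-D/6-311+G(d,p)//B3LYP-D3(BJ)/def2-SVP, in electronic energy in the gas phase, raises the barrier, counted from the separated molecules, by 8.1 kcal/mol.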